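The problem as it is set: an N-ethyl imine and formamide combine in one step, `C=[N:3][CH2:2]C.N[CH:5]=[O:4]>>C=[N:3][CH:5](N)[O:4][CH2:2]C`. How high is the barrier, and where between the two sides does the transition state stand? On the convention of the answer: energies are given in electronic energy at B3LYP-D3/TZVP in the gas phase, unless something else is named, and a barrier is counted from the separate reactants, each as the data set optimised it on its own. The energies are the RGD1 data set's own, at B3LYP-D3/TZVP; the set assigned the saddle point to this reaction with a trained classifier and reports no path followed from it at a DFT level; bond orders and charges are ours, at B3LYP-D3(BJ)/def2-SVP on the data set's geometries.

What has to be known before anything else is which bonds change, and the drawn structures say it. In the reactant `C=[N:3][CH2:2]C` the ethyl carbon C2 is bonded to the imine nitrogen N3. In the reactant `N[CH:5]=[O:4]` the formyl carbon C5 carries an amino group and a double bond to O4. In the product `C=[N:3][CH:5](N)[O:4][CH2:2]C` C5 is bonded to N3, to O4 and to the amino group, and O4 carries the ethyl group. So N3-C5 forms, C2-O4 forms and C2-N3 breaks, while C5-O4 drops to a single bond. The four reacting atoms make a ring of four at the saddle point.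

What could one say about the height from the structures alone? The forecaster reasoned that handing a saturated carbon from nitrogen to oxygen should be the hard part, since a four-membered ring would bend that transfer into an acute angle. It reasoned further that the amino group on the formyl carbon would make this carbon a poorer target for the nitrogen. The forecaster thought that nothing in either reactant would help, and it therefore expected the kind of barrier that neutral thermal exchanges of single bonds with alkyl migration would show.

How high is it, then? The calculation gives a barrier in electronic energy at B3LYP-D3/TZVP in the gas phase (above the separate reactants, each as the data set optimised it on its own) that comes to 74.4 kcal/mol. On the barrier: the blind forecast of 48.0 kcal/mol for the barrier in electronic energy at B3LYP-D3/TZVP in the gas phase (above the separate reactants, each as the data set optimised it on its own) came out 26.4 kcal/mol too low.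

What lies on the other side of the saddle point? For the balance of the step the calculation gives a reaction energy in electronic energy at B3LYP-D3/TZVP in the gas phase (between the molecules of the two sides, each as the data set optimised it on its own) that comes to 11.3 kcal/mol. For the way back it gives a 63.1 kcal/mol reverse barrier in electronic energy at B3LYP-D3/TZVP in the gas phase (above the product as the data set optimised it on its own).

Next, what does the ring look like at the saddle point? The forecaster expected the bond from nitrogen to the formyl carbon to be the more advanced one, because a lone pair would meet a polarised double bond there. It pictured that contact as a stretched single bond, and it expected the bond from the ethyl carbon to nitrogen to be substantially elongated.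

The calculated geometry shows 1.49 Å for N3-C5 and 2.17 Å for C2-O4 and 2.11 Å for C2-N3 at the transition state. On the new bond to C5: the forecast of 1.75 Å for N3-C5 came out 0.26 Å too long. On the breaking bond: the forecast of 2.05 Å for C2-N3 came out 0.06 Å too short, which counts as a hit.

Distances alone do not say how far a bond has changed, and a second gauge is needed: charges are IAO charges and bond orders are Wiberg bond orders in the IAO basis, at B3LYP-D3(BJ)/def2-SVP on the data set's geometries. On the new bond to nitrogen and the breaking bond: N3-C5 has made 88% of its change in bond order at the transition state, and C2-N3 has made 59% of its change in bond order. On the new bond to oxygen: C2-O4 has made 40% of its change in bond order. The former carbonyl bond shows a C5-O4 bond order of 1.13. Over the ring as a whole, on average the three forming and breaking bonds stand at 62% of their change in bond order. That answers the second question of the problem: this is a late transition state.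

The answer: a barrier of 74.4 kcal/mol in electronic energy at B3LYP-D3/TZVP in the gas phase (above the separate reactants, each as the data set optimised it on its own); a late transition state.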